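How high is the barrier for the shift of `[CH2:5]=[C:2]([CH2:3][O:9][C:6](=[NH:7])C(F)(F)F)OC` to `C=C(CNC(=O)C(F)(F)F)OC`, and how far does that number differ from level to level?

The ring in which the bonds change has six atoms at the saddle point, N7, C5, C2, C3, O9 and C6, and its shape is a chair. In the reactant, C2 carries the methoxy group and is double-bonded to the methylene end C5. Its other neighbour, C3, is a methylene group bound to O9. O9 is bound to C6, which carries the trifluoromethyl group and is double-bonded to N7, and N7 holds one hydrogen. The two ends of this chain, N7 and C5, are the atoms that meet. N7-C5 forms and O9-C3 breaks. C6-O9 rises to a double bond and N7-C6 drops to a single bond. On the other side of the ring, C3-C2 rises to a double bond and C2-C5 drops to a single bond. In the product, N7 links C5 to C6, O9 is a double-bonded oxygen on C6, and C3 is the methylene end on C2.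

The saddle point and the minima on both sides were optimised at B3LYP-D3(BJ)/def2-SVP. The levels B3LYP-D3(BJ)/6-31G(d) and PBE0-D3(BJ)/def2-TZVP are single points on those geometries. What does going to each of these levels do to the barrier, and by how much? What does the barrier come to at each of them?

Barriers are counted from the reactant at its lowest located minimum; unless something else is named they are given in electronic energy, in the gas phase, at B3LYP-D3(BJ)/def2-SVP. Begin with the level that shares its functional with the geometry's own and has another basis set. Going from B3LYP-D3(BJ)/def2-SVP to B3LYP-D3(BJ)/6-31G(d)//B3LYP-D3(BJ)/def2-SVP, in electronic energy in the gas phase, lowers the barrier, counted from the reactant at its lowest located minimum, by 2.4 kcal/mol. Next comes the level with another functional and another basis set. Going from B3LYP-D3(BJ)/def2-SVP to PBE0-D3(BJ)/def2-TZVP//B3LYP-D3(BJ)/def2-SVP, in electronic energy in the gas phase, raises the barrier, counted from the reactant at its lowest located minimum, by 2.8 kcal/mol.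

Now the barriers themselves, in the same order of levels. The barrier in electronic energy above the reactant at its lowest located minimum in the gas phase, always with the saddle point and the minima on both sides as optimised at B3LYP-D3(BJ)/def2-SVP, comes to 36.2 kcal/mol at B3LYP-D3(BJ)/def2-SVP, 33.8 kcal/mol at B3LYP-D3(BJ)/6-31G(d) and 39.0 kcal/mol at PBE0-D3(BJ)/def2-TZVP.

What separates the two sides of the step? The calculation starts from a reaction energy of -20.5 kcal/mol in electronic energy between the separate, relaxed molecules of the two sides at B3LYP-D3(BJ)/def2-SVP in the gas phase. The first single point gives a reaction energy of -19.5 kcal/mol in electronic energy between the separate, relaxed molecules of the two sides at B3LYP-D3(BJ)/6-31G(d)//B3LYP-D3(BJ)/def2-SVP in the gas phase. The second gives a reaction energy of -19.7 kcal/mol in electronic energy between the separate, relaxed molecules of the two sides at PBE0-D3(BJ)/def2-TZVP//B3LYP-D3(BJ)/def2-SVP in the gas phase.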